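Bonds to make and break, read off `O=[C:6]=[CH2:3].CCO[CH:9]=[CH2:2]>>CCO[C@@H:9]1[C:6](=O)[CH2:3][CH2:2]1`: C3-C2 forms and C6-C9 forms, and no bond is lost outright. The step drawn here, read from left to right, is a [2+2] cycloaddition of a ketene with an alkene to a cyclobutanone. Left side, two molecules: `[CH2:3]=[C:6]=O`, the ketene, and `[CH2:2]=[CH:9]OCC`, ethyl vinyl ether. In the ketene, C6 carries the oxygen and is double-bonded to the methylene carbon C3. In the ether, C9 bears one hydrogen and the ethoxy group, and is double-bonded to C2, a methylene end. Right side, one molecule: `CCO[C@H:9]1[CH2:2][CH2:3][C:6]1=O`, with a four-membered carbon ring running C9, C6, C3, C2. C3-C6 drops to a single bond, and C9-C2 drops to a single bond. In the ring, C6 is the carbonyl carbon. Beside it, C9 holds the ethoxy group and one hydrogen, and is the one stereocentre as drawn. C3 and C2 are ring methylene carbons. Electronic energies in the gas phase are used throughout; by reaction energy is meant the difference between the separate, relaxed molecules of the two sides; only the level of the energy changes: the geometries are those of B3LYP-D3(BJ)/def2-SVP. For this step the calculation gives a reaction energy of -18.6 kcal/mol at M06-2X/def2-TZVP and of -21.1 kcal/mol at ωB97M-V/def2-TZVP; the shift is -2.5 kcal/mol. Over 85 counted steps of this class, the median shift is -2.9 kcal/mol and eight of ten fall between -3.6 kcal/mol and -2.5 kcal/mol; this step, one of those counted, lies at the upper end of that span. With a further step of this class in hand, its reaction energy at M06-2X/def2-TZVP less 2.9 kcal/mol stands for the one at ωB97M-V/def2-TZVP; the margin is 0.7 kcal/mol, as far as that span reaches from the median; that margin is on the change of level alone. Worked on this step, -18.6 kcal/mol less 2.9 kcal/mol makes -21.5 kcal/mol, where ωB97M-V/def2-TZVP gives -21.1 kcal/mol, 0.4 kcal/mol away, inside the margin.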